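Which bonds have to be made and broken in `C[Si-:1](C)[S@@H+:9]Cc1ccccc1F>>C[SiH:1](C)[S:9]Cc1ccccc1F`?

As drawn, from left to right, this step is a shift of a hydrogen from sulfur to silicon in the Lewis adduct of a silylene with a single thiol molecule, the second half of the insertion into the S-H bond, computed in the gas phase.

Si1-H9 has to form, and S9-H9 has to break. H9 passes from S9 to Si1, the atom to which S9 is already joined.

What does the reactant hold at these two atoms? Si1 carries two methyl groups and S9, three bonds in all, and bears a formal negative charge. S9 carries Si1, H9 and a methylene carbon, also three bonds, and bears a formal positive charge. The two formal charges cancel, which leaves the molecule neutral overall. S9 is drawn with a defined configuration.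

What lies beyond the methylene carbon? It links S9 to a benzene ring, and the ring carbon next to the point of attachment bears a fluorine atom.

What does the product hold at the same atoms? Si1 now carries two methyl groups, S9 and the former H9, four bonds in all. S9 carries Si1 and the methylene carbon, two bonds. Neither atom bears a formal charge. The product is a silyl sulfide.

Every structure stays as optimised in the gas phase; a solvent model changes the energy alone; every barrier is taken from the reactant at its lowest located minimum; the level is B3LYP-D3(BJ)/def2-SVP throughout, and the kind of energy is electronic.

This step's barrier is 10.7 kcal/mol in the gas phase and 13.5 kcal/mol in a conductor-like polarizable continuum model of acetonitrile; the shift with the change of medium is +2.8 kcal/mol.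

Taking the 141 counted steps of the class together, the shift of the barrier has +3.7 kcal/mol as its median and +2.8 kcal/mol to +4.6 kcal/mol as the span of eight in ten; this step is one of the counted; it lies at the lower edge of that span.

Turning to a further step of this class, add 3.7 kcal/mol to the value in the gas phase, and the result estimates that step's barrier in the conductor-like model of acetonitrile; the margin on that is 0.9 kcal/mol, the span's greatest distance from the median; the margin is as wide as the shift scatters in the class and says nothing of a model's accuracy.

With this step's own numbers the rule reads 10.7 kcal/mol plus 3.7 kcal/mol, or 14.4 kcal/mol; in the conductor-like model of acetonitrile the calculation finds 13.5 kcal/mol, so that 0.9 kcal/mol lies between the two, inside the margin; the barrier in the gas phase, left as it is, lies 2.8 kcal/mol from the value computed in the conductor-like model of acetonitrile.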